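Which groups sit on the reacting atoms, and which sit next to them? You can read that off the reaction as drawn: `COc1ccc([C:2]#[N+:8][CH2-:3])cc1.NC(=O)[CH:4]=[CH2:9]>>COc1ccc([C:2]2=[N:8][CH2:3][C@H:4](C(N)=O)[CH2:9]2)cc1`. As drawn, from left to right, this step is a 1,3-dipolar cycloaddition of a nitrile ylide to an alkene.

Take the ylide, `[CH2-:3][N+:8]#[C:2]c1ccc(OC)cc1`. What hangs on C2? A benzene ring, with a methoxy group at the para position of that ring. C2 is joined by a triple bond to N8, which carries the formal positive charge. N8 is bonded to C3, a methylene end with the formal negative charge. You therefore have two carbon ends, C2 and C3, on either side of one nitrogen, and C3 bears two hydrogens beside that nitrogen.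

Now the alkene, `[CH2:9]=[CH:4]C(N)=O`, which is acrylamide. C4 bears one hydrogen and the primary amide group, whose carbonyl carbon is bonded directly to C4. C9 is the unsubstituted methylene end of the double bond.

Which bonds must change? Two bonds form, C2-C9 and C3-C4, so each end of the ylide takes one end of the alkene: the aryl-bearing carbon meets the methylene end, and the ylide's methylene end meets the amide-bearing carbon. C9-C4 drops to a single bond.

What is new in the product, `COc1ccc([C:2]2=[N:8][CH2:3][C@H:4](C(N)=O)[CH2:9]2)cc1`? A ring of five atoms, closed through C2, N8, C3, C4 and C9, with no formal charge left on it. C2 now bears the aryl group and a double bond to N8, and C4 is a stereocentre carrying the amide group.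

Both barriers are electronic energies in the gas phase, counted from the complex of the two partners, on geometries from B3LYP-D3(BJ)/def2-SVP. The two molecules first bind to a complex that lies 5.2 kcal/mol below them at B3LYP-D3(BJ)/def2-SVP; the saddle point lies above that complex and 3.4 kcal/mol below the separated molecules: hence the barriers here count from the complex. One caution: in a basis of this size each partner borrows the other's basis functions once the two are close, which lowers the complex and the transition state by a few kcal/mol against the separated molecules (basis-set superposition). At B3LYP-D3(BJ)/def2-SVP this step's barrier is 1.8 kcal/mol, at ωB97M-V/def2-TZVP 3.2 kcal/mol: a move by +1.4 kcal/mol. Among the 193 steps of its class computed alike the median move is +1.3 kcal/mol; between +0.5 kcal/mol and +1.9 kcal/mol lie eight of ten: this step lies inside that span. What to allow for on a next step of this class computed alike: 0.8 kcal/mol around the barrier at B3LYP-D3(BJ)/def2-SVP with the class's median added, as in eight of ten or more of these steps. On this step itself 1.8 kcal/mol with the median added gives 3.1 kcal/mol, 0.1 kcal/mol from the 3.2 kcal/mol at ωB97M-V/def2-TZVP: within that allowance; with nothing added the two barriers lie 1.4 kcal/mol apart; this step is itself among the 193 steps counted.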